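What did the forecaster have in hand, and what was missing? It had the two drawn structures, `C/[N:5]=[N:9]\[CH2:4][NH2:3]` and `C[N:5]([N:9]=[CH2:4])[NH2:3]`, the list of bonds that change, and the method and medium asked about. It had no energy, no distance and no bond order.

The drawings alone say this much. N3 is the nitrogen of the amino group and is bonded to the methylene carbon C4. C4 is bonded to N9, and N9 is doubly bonded to N5, which bears the methyl group. In the product the amino group stands on N5. The bond N3-N5 forms and the bond C4-N3 breaks. The bond C4-N9 rises to a double bond, and the bond N9-N5 drops to a single bond. The atoms N3, C4, N9 and N5 make up the ring of four at the transition state.

How did the forecaster go on from there? The forecaster reasoned that the methyl group and C4 lie on the same side of the azo bond, so that N3 could reach N5 through that small ring with no isomerisation beforehand. It thought that the lone pair on N3 could start to give into the nitrogen end of the azo unit while the bond to carbon loosened. The forecaster judged that this help would not go far, and it expected the small ring and the cost of giving up the azo double bond to set the height of the barrier. The forecaster argued that a bond to carbon is traded for a weaker bond between two nitrogens, while a double bond between nitrogens is traded for a stronger one to carbon. From this balance it expected the two ends to lie close in energy, so the saddle point should be central. Both partial bonds were expected to be stretched, and the forming one was expected to be the shorter of the two.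

What has to be known before anything else? The geometry of the saddle point. Its character as a saddle point rests on a single imaginary frequency of 560i cm-1. How long is the new bond there? The optimised structure has N3-N5 measuring 1.67 Å at the transition state, to be set beside N3-N5 measuring 1.40 Å at the product end of the path. On that distance, the blind forecast of 1.95 Å for N3-N5 at the transition state was 0.28 Å too long. And the bond that is given up? The same structure has C4-N3 measuring 1.58 Å, against C4-N3 measuring 1.45 Å at the reactant end of the path. The blind forecast of 2.05 Å for C4-N3 at the transition state was 0.47 Å too long. The guess that the forming bond would be the shorter of the two did not hold.

A length says nothing yet on how far a bond has changed. For that a definition is needed: by bond order is meant the Wiberg bond order in the IAO basis, by charge the IAO charge, at B3LYP-D3(BJ)/def2-SVP. In these terms N3-N5 has made 77% of its change in bond order at the transition state, whereas C4-N3 has made 19% of its change in bond order. Which bond carries the motion across the saddle? Of the stretching of the two forming and breaking bonds in the imaginary mode, N3-N5 makes up 97%. Where does that leave the two bonds as a pair? In the calculation, on average the two forming and breaking bonds stand at 48% of their change in bond order at the transition state. As to the place of the saddle point on the path, the blind forecast that the transition state would be central holds: the saddle point is central.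

What remains is the height. An energy needs a convention, and it is this: unless something else is named, an energy here is an electronic energy at ωB97M-V/def2-TZVP on geometries from B3LYP-D3(BJ)/def2-SVP in the gas phase, and a barrier is counted from the minimum at the reactant end of the path. Between the two ends the calculation finds a 6.9 kcal/mol reaction energy in electronic energy between the minima at the two ends of the path at ωB97M-V/def2-TZVP//B3LYP-D3(BJ)/def2-SVP in the gas phase. At this level the step is more uphill than the guess of two ends close in energy had suggested. The climb to the ring of four atoms comes out as a barrier of 81.4 kcal/mol in electronic energy above the minimum at the reactant end of the path at ωB97M-V/def2-TZVP//B3LYP-D3(BJ)/def2-SVP in the gas phase. For this height, the blind forecast of 40.0 kcal/mol for the barrier in electronic energy above the minimum at the reactant end of the path at ωB97M-V/def2-TZVP//B3LYP-D3(BJ)/def2-SVP in the gas phase was 41.4 kcal/mol too low.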